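`FC(F)[CH2:8][OH:1].Cc1ccc(/[CH:7]=[N:3]/C)cc1`

Let us begin with what is drawn on the board. On the left stands an alcohol: C8 carries the hydroxyl oxygen O1 with its hydrogen H1, a second hydrogen H8, and a difluoromethyl group. Beside it stands an imine: C7 carries a hydrogen and a benzene ring that bears a methyl group, and N3 carries a methyl group of its own. Written out, the step is `FC(F)[CH2:8][OH:1].Cc1ccc(/[CH:7]=[N:3]/C)cc1>>FC(F)[CH:8]=[O:1].Cc1ccc([CH2:7][NH:3]C)cc1`.

Reading across the arrow, H8 leaves C8 for C7, and H1 leaves O1 for N3. H8-C7 and H1-N3 form, while H8-C8 and O1-H1 break. C8-O1 rises to a double bond, and C7-N3 drops to a single bond. The fluorines and the benzene ring stay as they are drawn. The step drawn here, read from left to right, is an uncatalysed transfer of two hydrogens from an alcohol to an imine.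

The saddle point and the minima on both sides are optimised at B3LYP-D3(BJ)/def2-SVP, and every other level on our board is a single point on those structures. So we have some open questions. How high is this saddle point at the level of its own optimisation? What becomes of that barrier at each of the other levels, and what becomes of the reaction energy?

The level is B3LYP-D3(BJ)/def2-SVP in the gas phase, the energies are given in electronic energy and a barrier is counted from the separated molecules, unless something else is named. The calculation finds a barrier of 19.6 kcal/mol in electronic energy above the separated molecules at B3LYP-D3(BJ)/def2-SVP in the gas phase. The minima on the two sides yield a reaction energy of 7.4 kcal/mol in electronic energy between the separate, relaxed molecules of the two sides at B3LYP-D3(BJ)/def2-SVP in the gas phase.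

Now we take the dispersion term away and keep the basis set. What does the saddle point come to then? This single point has a barrier of 28.0 kcal/mol in electronic energy above the separated molecules at B3LYP/def2-SVP//B3LYP-D3(BJ)/def2-SVP in the gas phase. Its two sides give a reaction energy of 8.5 kcal/mol in electronic energy between the separate, relaxed molecules of the two sides at B3LYP/def2-SVP//B3LYP-D3(BJ)/def2-SVP in the gas phase. At B3LYP-D3(BJ)/def2-SVP, in electronic energy, the D3(BJ) dispersion term lowers the barrier, counted from the separated molecules, by 8.4 kcal/mol.

Next we put the dispersion term back and change the basis set. What do we read for the saddle point now? Here we have a barrier of 21.1 kcal/mol in electronic energy above the separated molecules at B3LYP-D3(BJ)/6-31G(d)//B3LYP-D3(BJ)/def2-SVP in the gas phase. The two sides come to a reaction energy of 7.0 kcal/mol in electronic energy between the separate, relaxed molecules of the two sides at B3LYP-D3(BJ)/6-31G(d)//B3LYP-D3(BJ)/def2-SVP in the gas phase. In terms of the shift, from B3LYP-D3(BJ)/def2-SVP to B3LYP-D3(BJ)/6-31G(d)//B3LYP-D3(BJ)/def2-SVP the barrier, counted from the separated molecules, rises by 1.5 kcal/mol; both barriers are in electronic energy in the gas phase.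

One more single point on those structures remains on the board. What does it give? We write down a barrier of 28.0 kcal/mol in electronic energy above the separated molecules at M06-2X/6-31G(d)//B3LYP-D3(BJ)/def2-SVP in the gas phase. Beside it goes a reaction energy of 7.3 kcal/mol in electronic energy between the separate, relaxed molecules of the two sides at M06-2X/6-31G(d)//B3LYP-D3(BJ)/def2-SVP in the gas phase. Its shift completes the board: from B3LYP-D3(BJ)/def2-SVP to M06-2X/6-31G(d)//B3LYP-D3(BJ)/def2-SVP the barrier, counted from the separated molecules, rises by 8.4 kcal/mol; both barriers are in electronic energy in the gas phase.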